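`CC(=O)Oc1ccc([C:3]#[N+:8][S-:7])cc1.Cl[C:9]#[CH:4]`

Two bonds have to be made in this step, C3-C9 and S7-C4, in the reaction `CC(=O)Oc1ccc([C:3]#[N+:8][S-:7])cc1.Cl[C:9]#[CH:4]>>CC(=O)Oc1ccc(-[c:3]2[n:8][s:7][cH:4][c:9]2Cl)cc1`. Every pair of atoms bonded on the left stays bonded on the right, so nothing has to break outright. The left-hand partner `CC(=O)Oc1ccc([C:3]#[N+:8][S-:7])cc1` holds a chain of three atoms, C3, N8 and S7: C3 is triply bonded to N8, N8 carries S7, and N8 is drawn with a plus sign and S7 with a minus sign. C3 also bears a benzene ring, and the position opposite C3 on that ring holds the ester group, an acetate joined through its oxygen. The other partner `[CH:4]#[C:9]Cl` has two carbon atoms joined by a triple bond: C9 bears the chlorine and C4 bears the hydrogen. The new bonds tie the two ends of the three-atom chain to these two carbons: C3 to C9, and S7 to C4. Read round the new ring, the atoms run C3, N8, S7, C4, C9. The product `CC(=O)Oc1ccc(-[c:3]2[n:8][s:7][cH:4][c:9]2Cl)cc1` holds a five-membered ring with one nitrogen and one sulfur, and the chlorine and the substituted benzene ring sit on neighbouring carbons of it. C3-N8 and C9-C4 are drawn triple on the left and lie inside that ring on the right.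

The step drawn here, read from left to right, is a 1,3-dipolar cycloaddition of a nitrile sulfide to an alkyne.

Energies and bond orders come next. Throughout, energies are given in electronic energy at B3LYP-D3(BJ)/def2-SVP in the gas phase, unless something else is named, and a barrier is counted from the complex of the two partners. Here the charges are IAO charges and the bond orders are of Wiberg's kind, in the IAO basis. How far apart do C3 and C9 stand, and S7 and C4? 1% into the stretch of the path in which the bonds change, the electronic energy at B3LYP-D3(BJ)/def2-SVP in the gas phase stands at 10.7 kcal/mol above the complex of the two partners; C3-C9 is 2.72 Å long (bond order 0.05), S7-C4 is 2.85 Å long (0.09). Where along the path does the transition state lie? The transition state comes at 23% of the stretch of the path in which the bonds change. How far have the bond changes come at that point? Judged by how far the bond changes have come, the transition state is early. The path runs in one stage. How high is the transition state? The climb to it comes out as a barrier of 15.5 kcal/mol in electronic energy above the complex of the two partners at B3LYP-D3(BJ)/def2-SVP in the gas phase. Beside it stands a barrier of 17.9 kcal/mol in electronic energy above the complex of the two partners at ωB97M-V/def2-TZVP//B3LYP-D3(BJ)/def2-SVP in the gas phase. What lengths and bond orders do C3-C9 and S7-C4 have further along the path? 77% into the stretch of the path in which the bonds change, the electronic energy at B3LYP-D3(BJ)/def2-SVP in the gas phase stands at 39.5 kcal/mol below the complex of the two partners; C3-C9 is 1.58 Å long (bond order 1.03), S7-C4 is 2.17 Å long (0.93). At 77% of that stretch the path is not yet at its end: the energy there lies 37.0 kcal/mol above the minimum at the product end of the path. The step comes out with a -76.5 kcal/mol reaction energy in electronic energy between the minima at the two ends of the path at B3LYP-D3(BJ)/def2-SVP in the gas phase. On the same geometries the more reliable ωB97M-V/def2-TZVP gives this step a reaction energy of -84.7 kcal/mol.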